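A: On seeing the structures, the forecaster pictured a cyclic fragmentation in which one molecule would split into three.
B: Give me the structures before the reasoning.
A: The reactant is `[H]/N=[C:3](\[N:8]=[C:4](\C)[CH:5]=O)[NH2:9]`. The products are `C[C:4]#[N:8]`, `N=[C:3]=[NH:9]` and `O=[CH2:5]`.
B: Then the bookkeeping can be read off. N9-H9 breaks and C5-H9 forms, so the hydrogen changes its partner from nitrogen to the formyl carbon. C3-N8 breaks and C4-C5 breaks. The atoms H9, N9, C3, N8, C4 and C5 make a ring of six.
A: Yes. The forecaster reasoned that electrons would shift around that ring without any charged or radical intermediate.
B: What did it think of the height of the barrier?
A: The forecaster argued that the carbonyl group should make C5 a willing acceptor of the hydrogen. Against that, the forecaster reasoned that the skeletal sigma bonds would have to give way in one motion. It reasoned also that a hydrogen handed from nitrogen to carbon should be a poorer match than one handed to a heteroatom. The forecaster concluded that the barrier should lie in the range it thought typical of thermal retro-ene fragmentations.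
B: And the geometry?
A: The forecaster expected C4-C5 to be stretched past its normal length but not severed. It expected the new C5-H9 contact to be elongated still. The forecaster judged that bond making and bond breaking would be about equally accomplished, so the transition state should be central.
B: Now the calculation. The lengths come before anything else.
A: The saddle point shows 1.45 Å for C5-H9 and 1.21 Å for N9-H9 and 1.98 Å for C3-N8 and 2.27 Å for C4-C5 at the transition state.
B: How far has each bond changed there? Say what the measure is.
A: A word on the measure: the bond orders are of Wiberg's kind, in the IAO basis and the charges are IAO charges, at B3LYP-D3(BJ)/def2-SVP on the data set's geometries. On the hydrogen transfer: C5-H9 has made 41% of its change in bond order at the transition state, and N9-H9 has made 44% of its change in bond order.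
B: And the two skeletal bonds?
A: On those: C3-N8 has made 64% of its change in bond order, and C4-C5 has made 74% of its change in bond order. For the four as a group, on average the four forming and breaking bonds stand at 56% of their change in bond order. The calculation also gives a synchronicity of 0.84 at the transition state.
B: How do the two bonds to H9 compare with the skeletal ones?
A: At the transition state, N9-H9 and C5-H9 are about equally far along. C3-N8 is further along than C5-H9 at the transition state, and at the transition state, C4-C5 is further along than N9-H9. Skeletal bond breaking thus runs ahead of the making of C5-H9, whereas the forecaster expected making and breaking to be about equally accomplished.
B: Then the energies. State the convention.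
A: Throughout, energies are given in electronic energy at B3LYP-D3/TZVP in the gas phase, unless something else is named, and a barrier is counted from the reactant as the data set optimised it on its own. Bond orders and charges are ours, at B3LYP-D3(BJ)/def2-SVP on the geometries of the RGD1 data set; the energies are that set's own, at B3LYP-D3/TZVP; the set assigned the saddle point to this reaction with a trained classifier, and it reports no path followed from it at a DFT level.
B: How high is the climb?
A: The calculation gives a barrier of 80.7 kcal/mol in electronic energy at B3LYP-D3/TZVP in the gas phase (above the reactant as the data set optimised it on its own).
B: And the balance between the two sides?
A: The calculation gives a reaction energy in electronic energy at B3LYP-D3/TZVP in the gas phase (between the molecules of the two sides, each as the data set optimised it on its own) that comes to 28.2 kcal/mol. For the way back it gives a reverse barrier of 52.6 kcal/mol in electronic energy at B3LYP-D3/TZVP in the gas phase (above the separate products, each as the data set optimised it on its own).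
B: Go through the verdicts one by one. The barrier?
A: On the barrier: the blind forecast of 45.0 kcal/mol for the barrier in electronic energy at B3LYP-D3/TZVP in the gas phase (above the reactant as the data set optimised it on its own) lies 35.7 kcal/mol under the calculated value.
B: The position of the transition state?
A: On its position: the blind forecast that the transition state would be central holds: the transition state is central.
B: The forming bond to hydrogen?
A: On C5-H9: the blind forecast of 1.40 Å for C5-H9 at the transition state is 0.05 Å shorter than the calculated value and counts as a hit.
B: The carbon-carbon bond?
A: On C4-C5: the forecast of 2.05 Å for C4-C5 is 0.22 Å shorter than the calculated value.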